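Question: for the step `CC1([CH3:6])NC[C:3]1=[O:4]>>C[C@@]12NC[C@:3]1([OH:4])[CH2:6]2`, what did a forecast from the structures alone say about the barrier, the lengths of the changing bonds and the look of the transition state, and what does the calculation give?

The forecaster could see the reactant `CC1([CH3:6])NC[C:3]1=[O:4]`, the product `C[C@]12[CH2:6][C@@:3]1([OH:4])CN2`, the list of bonds that change, and the level and medium of the calculation. It could see no energy, no length and no bond order. From the drawn structures anyone can read the following. The reactant is a four-membered ring that holds a nitrogen atom and a ketone carbon, C3. Next to C3 in the ring stands a quaternary carbon that bears two methyl groups, and C6 is the carbon of one of them. Between reactant and product, C6-H6 breaks, O4-H6 forms and C6-C3 forms, while C3-O4 drops to a single bond. The four reacting atoms make up a ring of four at the transition state. The new bond closes a three-membered ring, which shares one edge with the four-membered ring, and the former ketone oxygen carries a hydroxyl hydrogen in the product.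

The forecaster reasoned that nothing in the reactant helps the hydrogen shift. In the forecaster's view the ring nitrogen could not relay the hydrogen, and it thought that no group would steady the charge building on the methyl carbon. It reasoned that a hydrogen handed over within a tight array of four atoms should be costly in itself. The forecaster argued that trading the double bond to oxygen for two single bonds would cost energy. It expected the fused small rings of the product to add to that cost. From a step judged so demanding in energy, the forecaster inferred that the transition state should look like the product. It expected the new carbon-carbon bond to be largely made but still stretched beyond a full bond. It expected the bond from oxygen to hydrogen to be stretched only a little beyond its final length. The forecaster concluded that the cost of the shift and the cost of the product would combine into the barrier.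

Now the calculation, geometry before energy. The saddle point shows lengths of 1.76 Å for C6-C3 and 1.32 Å for O4-H6 and 1.48 Å for C6-H6 at the transition state. For reference, the calculation gives C6-H6 at 1.10 Å in the reactant as the data set optimised it. On the other side it gives C6-C3 at 1.51 Å in the product as the data set optimised it and O4-H6 at 0.98 Å.

How far has each bond come at the saddle point? For what follows, bond orders are Wiberg bond orders in the IAO basis and charges are IAO charges, at B3LYP-D3(BJ)/def2-SVP on the data set's geometries. The calculation gives C6-C3 with a bond order of 0.51 at the transition state and O4-H6 with a bond order of 0.29. The breaking bond appears as C6-H6 with a bond order of 0.28, and the carbonyl bond as C3-O4 with a bond order of 1.16. In shares of the change, C6-C3 stands at 53% of its change in bond order, and O4-H6 stands at 34% of its change in bond order. For the bond to the methyl carbon, C6-H6 stands at 70% of its change in bond order. Averaged, the three forming and breaking bonds have made 52% of their change in bond order on average. The calculation also gives a synchronicity of 0.82 at the transition state. The migrating hydrogen appears as H6 with a charge of 0.13 e in the reactant as the data set optimised it. At the saddle point the calculation finds H6 with a charge of 0.37 e at the transition state and O4 with a charge of -0.62 e.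

How high is the saddle point? On the convention of the energies: the level is B97-D3/def2-mSVP in the gas phase and the energies are given in electronic energy, unless something else is named; a barrier is counted from the reactant as the data set optimised it. The energies at B97-D3/def2-mSVP are those of the data set of Grambow, Pattanaik and Green; the set checked that the motion of the imaginary mode fits the bonds that change and reports no path followed down from the saddle point; bond orders, charges and any energy named at B3LYP-D3(BJ)/def2-SVP are ours, on the data set's geometries. For the forward direction the calculation gives a barrier of 95.5 kcal/mol in electronic energy at B97-D3/def2-mSVP in the gas phase (above the reactant as the data set optimised it). Between the two sides it gives a reaction energy of 36.4 kcal/mol in electronic energy at B97-D3/def2-mSVP in the gas phase (between the two sides as the data set optimised them). For the way back it gives a reverse barrier of 59.1 kcal/mol in electronic energy at B97-D3/def2-mSVP in the gas phase (above the product as the data set optimised it).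

The verdicts come item by item. On the barrier: the blind forecast of 75.0 kcal/mol for the barrier in electronic energy at B97-D3/def2-mSVP in the gas phase (above the reactant as the data set optimised it) came out 20.5 kcal/mol too low. On the look of the saddle point: the blind forecast that the transition state would be late does not hold: the transition state is central. On the carbon-carbon distance: the blind forecast of 1.95 Å for C6-C3 at the transition state came out 0.19 Å too long. On the distance from oxygen to hydrogen: the forecast of 1.20 Å for O4-H6 came out 0.12 Å too short, which counts as a hit. A second calculation, at the more reliable ωB97M-V/def2-TZVP//B3LYP-D3(BJ)/def2-SVP, gives this step a reaction energy of +28.5 kcal/mol.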